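`C/[N+:5]([CH2-:8])=[CH:6]/C#N.[CH2:7]=[CH2:3]`

Which bonds have to be made, and which broken, between C6, C7, C8 and C3 in `C/[N+:5]([CH2-:8])=[CH:6]/C#N.[CH2:7]=[CH2:3]>>C[N:5]1[CH2:8][CH2:3][CH2:7][C@@H:6]1C#N`?

The step drawn here, read from left to right, is a 1,3-dipolar cycloaddition of an azomethine ylide to an alkene.

The new bonds are C6-C7 and C8-C3. C7-C3 drops to a single bond, and no pair of bonded atoms comes apart.

What does each molecule on the left bring? The ylide is a chain of three atoms: C8, N5 and C6. C8 is a methylene end with a formal negative charge. N5 has a formal positive charge, a methyl group and a double bond to C6. C6 bears one hydrogen and the cyano group. The alkene is ethylene, and C7 and C3 are its two methylene carbons.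

What stands on the right? One neutral molecule, a pyrrolidine whose five-membered ring runs through N5, C8, C3, C7 and C6. The double bond at N5 is gone, and N5 has three single bonds. C6 is drawn as a stereocentre.

Both levels are run on one set of geometries, from B3LYP-D3(BJ)/def2-SVP; the energies are electronic, in the gas phase; each reaction energy is taken between the separate, relaxed molecules of the two sides.

This step's reaction energy reads -62.1 kcal/mol at M06-2X/def2-TZVP and -65.5 kcal/mol at ωB97M-V/def2-TZVP: a shift of -3.4 kcal/mol.

For this class (449 counted steps), the median shift is -4.5 kcal/mol and eight of ten fall between -5.3 kcal/mol and -3.6 kcal/mol; among those counted, this step lies over that span.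

For a further step of this class, take 4.5 kcal/mol off its reaction energy at M06-2X/def2-TZVP to estimate the one at ωB97M-V/def2-TZVP, allowing 0.9 kcal/mol, as far as that span reaches from the median; the margin tells how well the one level can stand in for the other in this class, not how accurate either is.

Applied to this step, the rule turns -62.1 kcal/mol into -66.6 kcal/mol (less 4.5 kcal/mol), where ωB97M-V/def2-TZVP gives -65.5 kcal/mol; 1.1 kcal/mol apart, outside the margin.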